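`COC(=O)[C@H:2](C)[C:7](=O)[N:4]=[N+:3]=[N-:5]>>COC(=O)[C@H:2](C)[N:4]=[C:7]=O.[N:3]#[N:5]`

`COC(=O)O[C@@H:2](C)[C:7](=O)[N:4]=[N+:3]=[N-:5]>>COC(=O)O[C@@H:2](C)[N:4]=[C:7]=O.[N:3]#[N:5]`

The pair shown is made of two reactions of a single class: from left to right as drawn, a Curtius rearrangement each time.

The one change between the two structures lies in the group on C2: in the methoxycarbonyl member the carbonyl carbon of that group is bonded directly to C2, and in the methoxycarbonyloxy member an oxygen atom stands between that carbonyl carbon and C2. The left-hand side of each reaction is one molecule, an acyl azide, in which C2 is bonded to the carbonyl carbon C7 and C7 to the azide chain N4, N3, N5. The right-hand side is two molecules: an isocyanate, in which C2 is bonded to N4 and N4 to C7, and dinitrogen, made of N3 and N5. In both members the right-hand side has a C2-N4 bond that the left-hand side lacks, and the C2-C7 and N4-N3 bonds are gone. C7-N4, drawn single on the left, is double on the right; N3-N5, drawn double on the left, is triple on the right. The changed group stands on C2 on both sides, an atom whose bonds change, and on the right-hand side it is also next to N4.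

Reactants and products keep the structures optimised at B3LYP-D3(BJ)/def2-SVP, where their harmonic frequencies are computed as well; two reaction energies within 1.0 kcal/mol of each other are too close to call; otherwise the more negative one is named as the lower; a reaction energy is, for both members, the difference between the separate, relaxed molecules of the two sides, left-hand side subtracted from right-hand side; the reaction energies compared come from the single level B3LYP-D3(BJ)/def2-SVP, for the gas phase; free energy is meant at 298.15 K, with each molecule as an ideal gas at 1 atm; one molecule ends as two in both reactions: translation and rotation are gained at the cost of vibration, a gain of entropy that the free energy counts and the electronic energy does not.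

The methoxycarbonyl member's reaction energy in electronic energy amounts to -45.2 kcal/mol, the methoxycarbonyloxy member's to -47.9 kcal/mol; the difference comes to 2.7 kcal/mol, and the lower value belongs to the methoxycarbonyloxy member.

The reaction energies in free energy are -57.2 kcal/mol (the methoxycarbonyl member) and -60.1 kcal/mol (the methoxycarbonyloxy member): a difference of 2.9 kcal/mol, and the methoxycarbonyloxy member lies lower.

The difference, the methoxycarbonyloxy member's reaction energy less the methoxycarbonyl member's, is what a formal exchange would cost or give: the methoxycarbonyloxy member's reaction forwards together with the methoxycarbonyl member's backwards.

As the kind of energy changes, the methoxycarbonyl member's reaction energy shifts by -12.0 kcal/mol, the methoxycarbonyloxy member's by -12.2 kcal/mol; with its sign, the difference is -2.7 kcal/mol before and -2.9 kcal/mol after the change, 0.2 kcal/mol apart.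

Within the class (297 counted pairs from 203 reactions), signs aside, the median is 12.7 kcal/mol for a reaction energy's shift and 0.4 kcal/mol for a difference's change, and 0.8 kcal/mol bounds the change in eight pairs out of ten; 148 pairs can be ranked in electronic energy, and in free energy the ranking is unchanged in 126, reversed in none and lost, as too close, in 22; this pair is part of that count.

On a further pair from this class, take the difference in free energy to be its value in electronic energy: within 0.8 kcal/mol of that value eight times out of ten; of the 148 ranked pairs the ranking survives in 126; the 0.4 kcal/mol of a difference compares with 12.7 kcal/mol for a reaction energy on its own: at least double; whether the harmonic treatment is right in itself, these counts do not say.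

The rule, applied to this pair, misses by 0.2 kcal/mol, within the 0.8 kcal/mol allowed; the methoxycarbonyloxy member stays the lower member, in electronic energy and in free energy.

How often such an estimate holds was counted on some computed cases of the class; for further cases it may hold less often.

The electronic reaction energies are better taken from ωB97M-V/def2-TZVP, which on the same geometries gives -54.7 kcal/mol for the methoxycarbonyl member and -57.5 kcal/mol for the methoxycarbonyloxy member.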